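What sits on and beside the atoms that react? In `C[C:7]1=[C:5](c2cccc(F)c2)[CH2:8]S[CH2:4]1>>C[c:7]1[c:5](-c2cccc(F)c2)[cH:8]s[cH:4]1.[H][H]`, C8 and C4 are ring carbons that each bear two hydrogens and flank the sulfur atom of a five-membered ring. C8 stands next to C5, which carries a fluorophenyl group, and C4 stands next to C7, which carries a methyl group. C5 and C7 are joined by the ring's double bond.

The step drawn here, read from left to right, is a loss of dihydrogen from a five-membered ring (a 1,4-elimination across the ring).

Which bonds change? H8-C8 and C4-H4 break, and H8-H4 forms. C8-C5 and C7-C4 gain double-bond character, C5-C7 loses some, and the ring ends as a thiophene.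

What should that cost overall? The forecaster reasoned that the new ring would supply the driving force, and that a thiophene would gain less from it than a benzene. The forecaster reasoned that two strong bonds would be traded for the single H8-H4, so that the step would be uphill on balance.

And what should the saddle point cost? The forecaster reasoned that the long bonds to sulfur would hold C4 and C8 apart, so that H8 and H4 would have to travel to meet and the ring would have to pucker. It expected H8-C8 and C4-H4 to be largely broken at the saddle point, with only part of the ring's stabilization present there. It concluded that these costs would fix the barrier.

How high is the saddle point, then? What follows is electronic energy at ωB97M-V/def2-TZVP on geometries from B3LYP-D3(BJ)/def2-SVP in the gas phase, with each barrier counted from the reactant at its lowest located minimum, wherever nothing else is named. The calculation gives a barrier of 62.8 kcal/mol at ωB97M-V/def2-TZVP//B3LYP-D3(BJ)/def2-SVP in the gas phase, in electronic energy, above the reactant at its lowest located minimum. The blind forecast of 55.0 kcal/mol for the barrier in electronic energy above the reactant at its lowest located minimum at ωB97M-V/def2-TZVP//B3LYP-D3(BJ)/def2-SVP in the gas phase came out 7.8 kcal/mol too low.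

What do the other kinds of energy make of that climb? Next comes zero-point energy, with a barrier of 58.1 kcal/mol at ωB97M-V/def2-TZVP//B3LYP-D3(BJ)/def2-SVP in the gas phase, in electronic energy with zero-point energy, above the reactant at its lowest located minimum. Enthalpy stands at a barrier of 57.6 kcal/mol at ωB97M-V/def2-TZVP//B3LYP-D3(BJ)/def2-SVP in the gas phase, in enthalpy, above the reactant at its lowest located minimum.

The free energy of activation is the free energy of the saddle point minus that of the reactant, the quantity that fixes the rate of a step. For this step it comes to a barrier of 59.1 kcal/mol at ωB97M-V/def2-TZVP//B3LYP-D3(BJ)/def2-SVP in the gas phase, in free energy (harmonic, 1 atm), above the reactant at its lowest located minimum. Treating the low modes after Grimme brings a barrier of 58.7 kcal/mol at ωB97M-V/def2-TZVP//B3LYP-D3(BJ)/def2-SVP in the gas phase, in free energy (low modes after Grimme, 1 atm), above the reactant at its lowest located minimum. The molar standard state gives a barrier of 59.1 kcal/mol at ωB97M-V/def2-TZVP//B3LYP-D3(BJ)/def2-SVP in the gas phase, in free energy (harmonic, 1 M), above the reactant at its lowest located minimum and, with the Grimme treatment, a barrier of 58.7 kcal/mol at ωB97M-V/def2-TZVP//B3LYP-D3(BJ)/def2-SVP in the gas phase, in free energy (low modes after Grimme, 1 M), above the reactant at its lowest located minimum.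

Where does the step lead? The path ends on a 14.8 kcal/mol reaction energy at B3LYP-D3(BJ)/def2-SVP in the gas phase, in electronic energy, between the minima at the two ends of the path. Its two ends also show a 15.1 kcal/mol reaction energy at ωB97M-V/def2-TZVP//B3LYP-D3(BJ)/def2-SVP in the gas phase, in electronic energy, between the minima at the two ends of the path. The separated molecules show a 16.6 kcal/mol reaction energy at ωB97M-V/def2-TZVP//B3LYP-D3(BJ)/def2-SVP in the gas phase, in electronic energy, between the separate, relaxed molecules of the two sides. The blind forecast of 10.0 kcal/mol for the reaction energy in electronic energy between the separate, relaxed molecules of the two sides at ωB97M-V/def2-TZVP//B3LYP-D3(BJ)/def2-SVP in the gas phase came out 6.6 kcal/mol too low.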